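Let us put the reaction on the board: `C[C:8]#[N+:4][CH2-:9].C=[C:3]=[CH2:1]>>C=[C:3]1[C:8](C)=[N:4][CH2:9][CH2:1]1`. Two bonds have to be made, C8-C3 and C9-C1, and the drawing marks none as broken. C3-C1 drops to a single bond on the way, and C8-N4 drops from a triple to a double bond. Reading the product, `C=C1CCN=C1C`, we count a five-membered ring with nitrogen in it and a double bond from a ring carbon to a methylene group outside the ring.

All of that is shared. What changes from member to member? One thing: the group on C8, the carbon of `[CH2-:9][N+:4]#[C:8]C` that is triply bonded to N4. C8 takes up a new bond, and the varied group is attached directly to it. The other molecule, `C=C=C`, is common to all five.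

Let us sort the five as drawn. Methyl and ethyl put a saturated carbon on C8. Phenyl, 4-fluorophenyl and 4-nitrophenyl put a benzene ring there, and two of these carry fluorine or a nitro group on the ring carbon opposite C8.

We have three things to ask. How high is the barrier for each member? Does some other quantity change along with it? And how far have the two new bonds come at the saddle point?

One convention goes on the board: energies are given in electronic energy at ωB97M-V/def2-TZVP//B3LYP-D3(BJ)/def2-SVP in the gas phase and a barrier is counted from the separated molecules, unless something else is named. Our opening entry is a barrier of 8.1 kcal/mol in electronic energy above the separated molecules at ωB97M-V/def2-TZVP//B3LYP-D3(BJ)/def2-SVP in the gas phase for the methyl member. Now we set neighbours side by side. The barrier in electronic energy above the separated molecules at ωB97M-V/def2-TZVP//B3LYP-D3(BJ)/def2-SVP in the gas phase for the 4-fluorophenyl member, 9.1 kcal/mol, and that for the phenyl member, 8.6 kcal/mol, are about the same. Next to these we write another pair: the barrier in electronic energy above the separated molecules at ωB97M-V/def2-TZVP//B3LYP-D3(BJ)/def2-SVP in the gas phase for the ethyl member, 7.8 kcal/mol, and that for the 4-nitrophenyl member, 7.9 kcal/mol, are about the same. That leaves us with a range of 1.3 kcal/mol between the lowest and the highest value of the barrier in electronic energy above the separated molecules at ωB97M-V/def2-TZVP//B3LYP-D3(BJ)/def2-SVP in the gas phase in the series.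

Now one other quantity at a time. What is the reaction energy of each member? In rising order of the reaction energy in electronic energy between the separate, relaxed molecules of the two sides at ωB97M-V/def2-TZVP//B3LYP-D3(BJ)/def2-SVP in the gas phase: the methyl member, -90.6 kcal/mol, and the ethyl member, -90.4 kcal/mol, and the 4-nitrophenyl member, -89.6 kcal/mol, about the same; the phenyl member, -88.3 kcal/mol, and the 4-fluorophenyl member, -88.1 kcal/mol, about the same.

Next we go to the saddle point itself, with one more convention on the board: the charges are IAO charges and the bond orders are of Wiberg's kind, in the IAO basis, at B3LYP-D3(BJ)/def2-SVP. How far along the path does it stand? The transition state is early in all five members. Which of the two new bonds is the shorter there? Take the 4-nitrophenyl member, where C8-C3 at the transition state of the 4-nitrophenyl member, 2.36 Å, is shorter than C9-C1, 2.58 Å. How do the two compare in progress? C9-C1 and C8-C3 are about equally far along at the transition state of the 4-nitrophenyl member. Now the methyl case: at the transition state of the methyl member, C8-C3 and C9-C1 are about equally far along. And C9-C1 across all five? In rising order of the length of C9-C1 at the transition state: the 4-nitrophenyl member, 2.58 Å, and the 4-fluorophenyl member, 2.60 Å, and the phenyl member, 2.60 Å, about the same; the ethyl member, 2.66 Å, and the methyl member, 2.66 Å, about the same.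

One more quantity remains for us. C9 carries a formal negative charge as drawn in `[CH2-:9][N+:4]#[C:8]C`. What does it carry at the saddle point in two members with different groups on C8? Side by side stand a charge of -0.26 e on C9 at the transition state of the methyl member and a charge of -0.23 e on C9 at the transition state of the 4-nitrophenyl member.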